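A: `[Pd:3]<-1(<-[P:1](c2ccccc2)(c2ccccc2)c2ccccc2)([Br:5])(<-[CH2:2]=[CH2:6]1)[c:4]1cccc(c1)OCCOc1ccc2c(c(c[nH]2)CC(=O)O)c1>>[Pd:3]<-12(<-[c:4]3([CH2:6][CH2:2]2)[cH]1ccc(c3)OCCOc1ccc2c(c1)c(CC(=O)O)c[nH]2)(<-[P:1](c1ccccc1)(c1ccccc1)c1ccccc1)[Br:5]`. Walk me in from the far end.

B: An indole carries an acetic acid group on its pyrrole ring, and its nitrogen keeps its hydrogen. From the benzene ring of the indole, a chain of ether oxygen, methylene, methylene and ether oxygen runs to another benzene ring. Carbon C4 of that ring is bonded to Pd3.

A: The step is an insertion of an alkene into a bond between palladium and an aryl carbon.

B: Arrows mark atoms through which ligands lend electrons to the metal, and arrows from neighbouring carbons stand for one side-on hold. The ligands of Pd3 at the start include triphenylphosphine and bromide. The last ligand is the ethene unit C2-C6.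

A: The origin of the coordinates and energies is OrbMol v2, which is a neural network potential. Which atoms move?

B: In the drawing C4-C6 forms while Pd3-C6 breaks, Pd3-C4 loosens and C2-C6 drops to a single bond. At the end C4 carries C6, C6 carries C2, and C2 sits on Pd3.

A: The drawing leaves the arrangement on Pd3 open. What stands across from what?

B: On Pd3, C4 lies opposite Br5 at the start and C2 opposite P1 at the end; rearranged forms were not computed.

A: How does the alkene lie among the other ligands?

B: The alkene starts in the plane of the other ligands, so no turn from an upright form is in the barrier.

A: And what becomes of the aryl ring at the end?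

B: At the end the ring that moved is held side-on by Pd3, through C4 and a neighbouring carbon, drawn as two arrows.

A: How far along is the new carbon bond?

B: At the saddle point C4-C6 stands at 1.96 Å; it is 2.69 Å in the reactant form and 1.52 Å in the product form. At the saddle point C2-C6 is 1.42 Å; it is 1.35 Å in the reactant form and 1.52 Å in the product form.

A: What happens around the metal?

B: Pd3-C4 is 2.01 Å in the reactant form and 2.12 Å at the saddle point. Pd3-C6 comes to 2.33 Å in the transition state, against 2.36 Å in the reactant form and 2.71 Å in the product form. At the saddle point Pd3-C2 is 2.07 Å, in the product form 2.03 Å.

A: And the other ligands?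

B: Pd3-P1 comes to 2.35 Å in the transition state, against 2.28 Å in the reactant form and 2.42 Å in the product form. Pd3-Br5 runs from 2.55 Å through 2.48 Å in the transition state to 2.45 Å. The angle P1-Pd3-Br5 is 86° in the reactant form, 89° in the transition structure and 89° in the product form.

A: OrbMol v2 aims to copy ωB97M-V/def2-TZVPD, and a small network taught at this level on similar steps corrected the electronic energies.

B: What does the climb cost?

A: Barriers count from the starting form, in gas-phase electronic energy, except where stated. The step carries a 14.6 kcal/mol barrier in electronic energy. The path was traced from one initial conformer.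

B: What about the free energy?

A: Here we find a barrier that comes to 16.4 kcal/mol in free energy (298 K, one atmosphere, low modes after Grimme). The correction enters the electronic energy only, and the thermal terms are the potential's own.

B: Where does the path end?

A: The second minimum sits 7.5 kcal/mol below the first in electronic energy. The free energy of the step at 298 K comes to -5.9 kcal/mol. The product form faces a return barrier of 22.1 kcal/mol in electronic energy. Only this step of the cycle was computed.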